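`C=C[N:8]=[N+:9]=[N-:5].c1coc(C[C:1]#[CH:7])n1>>C=C[n:8]1[n:9][n:5][c:1](Cc2ncco2)[cH:7]1`

`C=C[N:8]=[N+:9]=[N-:5].CC(=O)OCC[C:1]#[CH:7]>>C=C[n:8]1[n:9][n:5][c:1](CCOC(C)=O)[cH:7]1`

As drawn, from left to right, either reaction is a 1,3-dipolar cycloaddition of an azide to an alkyne.

A single group separates the two reactions: the methylene carbon bonded to C1 of the alkyne carries an oxazol-2-yl group in the oxazol-2-yl member and an acetoxymethyl group in the acetoxymethyl member. Everything else in the two drawings is shared. The azide in both is vinyl azide, a chain of three nitrogens, N8, N9 and N5, with the vinyl group on N8. The alkyne in both is terminal: C7 carries the hydrogen and C1 the methylene carbon. Two bonds form in each reaction, N8-C7 and N5-C1, and no bond breaks as drawn. The oxazol-2-yl group is a five-membered ring of one oxygen, one nitrogen and three carbons, attached through the carbon between its two heteroatoms. The acetoxymethyl group is a methylene carbon bearing the oxygen of an acetate ester. Either group stands on the methylene carbon bonded to C1, one atom removed from C1, and so on no atom that gains a bond but on an atom next to one. Each product is a triazole: N8, N9, N5, C1 and C7 make up its ring, N8 keeps the vinyl group, C7 keeps its hydrogen, and C1 carries the methylene carbon with the changed group.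

A barrier means, for both members, the height above the separated molecules; the kind of energy and the medium stay the same throughout: electronic energy, in the gas phase; the energies at both levels rest on the geometries optimised at B3LYP-D3(BJ)/def2-SVP; two barriers that lie 1.0 kcal/mol or less apart count as too close to call.

At B3LYP/def2-SVP, the oxazol-2-yl member has a barrier of 18.5 kcal/mol and the acetoxymethyl member one of 21.0 kcal/mol; between the two lies a gap of 2.5 kcal/mol, the oxazol-2-yl member being the lower.

At B3LYP-D3(BJ)/def2-SVP the barrier is 13.8 kcal/mol for the oxazol-2-yl member and 14.2 kcal/mol for the acetoxymethyl member: 0.4 kcal/mol apart, and so too close to call.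

Going from B3LYP/def2-SVP to B3LYP-D3(BJ)/def2-SVP, the barrier of the oxazol-2-yl member moves by -4.7 kcal/mol, that of the acetoxymethyl member by -6.8 kcal/mol; with its sign, as the acetoxymethyl member's barrier less the oxazol-2-yl member's, the gap reads +2.5 kcal/mol and then +0.4 kcal/mol: a move of 2.1 kcal/mol.

Taking the counted pairs of the class together, 420 pairs of 327 reactions, 6.4 kcal/mol is the median size of a barrier's move and 0.6 kcal/mol that of a gap's; eight of ten gaps move by 1.4 kcal/mol or less; where the gap is called at B3LYP/def2-SVP, in 213 pairs, the order holds at B3LYP-D3(BJ)/def2-SVP in 163, turns in 7 and is too close to call in 43; this pair is among those counted.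

If a further pair of this class is in question, what the gap is at B3LYP/def2-SVP serves as the estimate at B3LYP-D3(BJ)/def2-SVP, and 1.4 kcal/mol is what eight of ten keep within; a single barrier is another matter: its median move, 6.4 kcal/mol, is at least twice the gap's, 0.6 kcal/mol; these numbers leave aside how near either level comes to the truth.

Worked on this pair: a move of 2.1 kcal/mol, beyond the 1.4 kcal/mol that eight of ten keep; the oxazol-2-yl member has the lower barrier at B3LYP/def2-SVP; at B3LYP-D3(BJ)/def2-SVP the two are too close to call.

How often such an estimate holds was counted on some computed cases of the class; for further cases it may hold less often.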